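How high is the barrier of the step `C[C:2]#[N+:1][CH2-:4].C[C:8](C)=[CH:6]CC#N>>C[C:2]1=[N:1][CH2:4][C:8](C)(C)[C@H:6]1CC#N` at each of six levels of theory, and how far do the numbers differ from one level to the next?

Two bonds have to be made: C2-C6 forms and C4-C8 forms. No bond breaks as drawn, N1-C2 drops from a triple to a double bond, and C6-C8 drops to a single bond. C2 carries a methyl group and C4 is a methylene end, the two joined through N1. C6 carries the cyanomethyl group and C8 carries two methyl groups. In the drawn product, C2, N1, C4, C8 and C6 make up a five-membered ring. The step drawn here, read from left to right, is a 1,3-dipolar cycloaddition of a nitrile ylide to an alkene.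

The saddle point and the minima on both sides were optimised at B3LYP-D3(BJ)/def2-SVP, and every other level is a single point on those geometries. What barrier belongs to the geometry's own level? What does each other level give? What does the reaction energy come to at each level, and how large is each shift in the barrier?

Unless the sentence names something else, read every energy as electronic energy at B3LYP-D3(BJ)/def2-SVP in the gas phase and every barrier as measured from the separated molecules. The calculation gives the step a 3.8 kcal/mol barrier above the separated molecules, in electronic energy at B3LYP-D3(BJ)/def2-SVP in the gas phase. A change of basis set comes next, and on those same geometries the step has a 2.6 kcal/mol barrier above the separated molecules, in electronic energy at B3LYP-D3(BJ)/6-31G(d)//B3LYP-D3(BJ)/def2-SVP in the gas phase. A third basis set brings a 6.4 kcal/mol barrier above the separated molecules, in electronic energy at B3LYP-D3(BJ)/def2-TZVP//B3LYP-D3(BJ)/def2-SVP in the gas phase. Keeping that third basis set and taking a second functional, the step has a 5.1 kcal/mol barrier above the separated molecules, in electronic energy at PBE0-D3(BJ)/def2-TZVP//B3LYP-D3(BJ)/def2-SVP in the gas phase. A third functional comes with two basis sets of its own choosing, and the first of them shows a 6.2 kcal/mol barrier above the separated molecules, in electronic energy at ωB97X-D/def2-SVP//B3LYP-D3(BJ)/def2-SVP in the gas phase. The second of them brings a 7.3 kcal/mol barrier above the separated molecules, in electronic energy at ωB97X-D/6-311+G(d,p)//B3LYP-D3(BJ)/def2-SVP in the gas phase.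

Now the reaction energies, in the same order of levels. The step has a reaction energy of -70.2 kcal/mol between the separate, relaxed molecules of the two sides, in electronic energy at B3LYP-D3(BJ)/def2-SVP in the gas phase. The next level shows a reaction energy of -73.3 kcal/mol between the separate, relaxed molecules of the two sides, in electronic energy at B3LYP-D3(BJ)/6-31G(d)//B3LYP-D3(BJ)/def2-SVP in the gas phase. Then comes a reaction energy of -64.7 kcal/mol between the separate, relaxed molecules of the two sides, in electronic energy at B3LYP-D3(BJ)/def2-TZVP//B3LYP-D3(BJ)/def2-SVP in the gas phase. The second functional brings a reaction energy of -76.1 kcal/mol between the separate, relaxed molecules of the two sides, in electronic energy at PBE0-D3(BJ)/def2-TZVP//B3LYP-D3(BJ)/def2-SVP in the gas phase. The third functional shows a reaction energy of -80.0 kcal/mol between the separate, relaxed molecules of the two sides, in electronic energy at ωB97X-D/def2-SVP//B3LYP-D3(BJ)/def2-SVP in the gas phase. Its second basis set gives a reaction energy of -77.9 kcal/mol between the separate, relaxed molecules of the two sides, in electronic energy at ωB97X-D/6-311+G(d,p)//B3LYP-D3(BJ)/def2-SVP in the gas phase.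

That leaves the shifts in the barrier against the geometry's own level. For the second basis set, in electronic energy in the gas phase, the change from B3LYP-D3(BJ)/def2-SVP to B3LYP-D3(BJ)/6-31G(d)//B3LYP-D3(BJ)/def2-SVP lowers the barrier, counted from the separated molecules, by 1.2 kcal/mol. For the third basis set, in electronic energy in the gas phase, the change from B3LYP-D3(BJ)/def2-SVP to B3LYP-D3(BJ)/def2-TZVP//B3LYP-D3(BJ)/def2-SVP raises the barrier, counted from the separated molecules, by 2.6 kcal/mol. With the second functional, in electronic energy in the gas phase, the change from B3LYP-D3(BJ)/def2-SVP to PBE0-D3(BJ)/def2-TZVP//B3LYP-D3(BJ)/def2-SVP raises the barrier, counted from the separated molecules, by 1.3 kcal/mol. With the third functional, in electronic energy in the gas phase, the change from B3LYP-D3(BJ)/def2-SVP to ωB97X-D/def2-SVP//B3LYP-D3(BJ)/def2-SVP raises the barrier, counted from the separated molecules, by 2.4 kcal/mol. Finally, in electronic energy in the gas phase, the change from B3LYP-D3(BJ)/def2-SVP to ωB97X-D/6-311+G(d,p)//B3LYP-D3(BJ)/def2-SVP raises the barrier, counted from the separated molecules, by 3.5 kcal/mol.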